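How high is the barrier of this step, when one saddle point can be quoted as several different numbers?

Start with the drawing: `CC(C)/[CH:6]=[S+:8]/[O-:9].C1CC1[CH:3]=[CH2:2]>>CC(C)[C@@H:6]1[S:8][O:9][CH2:2][C@H:3]1C1CC1`. On the left, C6 bears an isopropyl group and is double-bonded to S8, which carries O9. In the other partner, C3 bears a cyclopropyl group and C2 is a methylene end. Two new bonds, C6-C3 and O9-C2, form, and the drawn product holds a five-membered ring of C6, S8, O9, C2 and C3. C6-S8 drops to a single bond, and so does C3-C2.

As drawn, from left to right, this step is a 1,3-dipolar cycloaddition of a sulfine (a thiocarbonyl oxide) to an alkene.

Before any number, take the reasoning of a forecaster who saw only the structures. The forecaster reasoned that a sulfine should be a fairly reactive dipole. It thought the alkene only mildly activated, and it expected some cost from the substituents on both reacting carbons. For the energy of the whole step, the forecaster reasoned that two pi bonds would give way to two new single bonds. It thought the charge separation of the dipole would be quenched. It expected the new ring and the lost carbon-sulfur pi contribution to offset part of that gain, and it expected a clearly downhill step.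

Now for the numbers, and here the level is ωB97M-V/def2-TZVP//B3LYP-D3(BJ)/def2-SVP in the gas phase and the energies are given in electronic energy, unless something else is named; a barrier is counted from the separated molecules. The calculation arrives at a 23.4 kcal/mol barrier in electronic energy above the separated molecules at ωB97M-V/def2-TZVP//B3LYP-D3(BJ)/def2-SVP in the gas phase. The blind forecast of 18.0 kcal/mol for the barrier in electronic energy above the separated molecules at ωB97M-V/def2-TZVP//B3LYP-D3(BJ)/def2-SVP in the gas phase lies 5.4 kcal/mol under the calculated value.

Next, walk through the kinds of energy. Zero-point energy comes in with a 24.8 kcal/mol barrier in electronic energy with zero-point energy above the separated molecules at ωB97M-V/def2-TZVP//B3LYP-D3(BJ)/def2-SVP in the gas phase. Enthalpy gives a 24.2 kcal/mol barrier in enthalpy above the separated molecules at ωB97M-V/def2-TZVP//B3LYP-D3(BJ)/def2-SVP in the gas phase. The free energy then stands at a 37.7 kcal/mol barrier in free energy (harmonic, 1 atm) above the separated molecules at ωB97M-V/def2-TZVP//B3LYP-D3(BJ)/def2-SVP in the gas phase. Treating the low modes after Grimme yields a 38.5 kcal/mol barrier in free energy (low modes after Grimme, 1 atm) above the separated molecules at ωB97M-V/def2-TZVP//B3LYP-D3(BJ)/def2-SVP in the gas phase.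

A standard state says at which pressure or concentration the molecules are taken, and a dissolved species is by custom taken at a fixed molarity. On the molar scale the calculation has a 35.8 kcal/mol barrier in free energy (harmonic, 1 M) above the separated molecules at ωB97M-V/def2-TZVP//B3LYP-D3(BJ)/def2-SVP in the gas phase. The low-mode treatment on that scale comes to a 36.6 kcal/mol barrier in free energy (low modes after Grimme, 1 M) above the separated molecules at ωB97M-V/def2-TZVP//B3LYP-D3(BJ)/def2-SVP in the gas phase.

Now the starting point of the count. The minimum at the reactant end of the path is the complex, and counting from it gives a 27.4 kcal/mol barrier in electronic energy above the complex of the two partners at ωB97M-V/def2-TZVP//B3LYP-D3(BJ)/def2-SVP in the gas phase. The same zero, with the low-mode free energy, gives a 29.6 kcal/mol barrier in free energy (low modes after Grimme, 1 atm) above the complex of the two partners at ωB97M-V/def2-TZVP//B3LYP-D3(BJ)/def2-SVP in the gas phase. Both zeros belong to one saddle point. Counted from the complex of the two partners the barrier in electronic energy at B3LYP-D3(BJ)/def2-SVP in the gas phase is 7.3 kcal/mol higher than counted from the separated molecules. Keep basis-set superposition in mind: with a double-zeta basis, partners that sit close use each other's basis functions, so the complex and the saddle point both come out a few kcal/mol too low relative to the separated molecules.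

That leaves the question of where the step leads. The path ends with a reaction energy of -30.6 kcal/mol in electronic energy between the minima at the two ends of the path at ωB97M-V/def2-TZVP//B3LYP-D3(BJ)/def2-SVP in the gas phase. The separated sides give a reaction energy of -35.2 kcal/mol in electronic energy between the separate, relaxed molecules of the two sides at ωB97M-V/def2-TZVP//B3LYP-D3(BJ)/def2-SVP in the gas phase. The blind forecast of -30.0 kcal/mol for the reaction energy in electronic energy between the separate, relaxed molecules of the two sides at ωB97M-V/def2-TZVP//B3LYP-D3(BJ)/def2-SVP in the gas phase lies 5.2 kcal/mol over the calculated value.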